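`FC(F)[C:9]#[N+:7][S-:2].C/[N:5]=[CH:3]/CC(F)(F)F>>C[N:5]1[C:9](C(F)F)=[N:7][S:2][C@@H:3]1CC(F)(F)F`

`[CH:9]#[N+:7][S-:2].C/[N:5]=[CH:3]/CC(F)(F)F>>C[N:5]1[CH:9]=[N:7][S:2][C@H:3]1CC(F)(F)F`

The two reactions shown share their class: either one, taken from left to right as drawn, is a 1,3-dipolar cycloaddition of a nitrile sulfide to an imine.

One group separates the two members: C9 carries a difluoromethyl group in the difluoromethyl member and a hydrogen atom in the hydrogen member. On the left-hand side of each member stand two molecules. One is the nitrile sulfide, a chain of C9, N7 and S2 with a triple bond C9-N7, a formal positive charge on N7 and a formal negative charge on S2. The other, the same in both members, is the imine, with a double bond N5-C3, a methyl group on N5 and a trifluoroethyl group on C3. On the right-hand side of each member stands one molecule, and its ring has five members. The ring runs from N5 through C9, N7, S2 and C3 back to N5. Two bonds are new in it, C9-N5 and S2-C3. N5-C3 drops to a single bond, and C9-N7, triple on the left-hand side, is a double bond on the right-hand side. The formal charges on N7 and S2 are absent from the right-hand side. No pair of bonded atoms on the left-hand side is parted. The changed group stands directly on C9, an atom whose bonds change: on the left-hand side C9 is the carbon end of the nitrile sulfide, and on the right-hand side it is the ring carbon between N5 and N7.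

Only the level changes; the reaction energies stay electronic and in the gas phase; at neither level is a structure relaxed again: reactants and products stand as optimised at B3LYP-D3(BJ)/def2-SVP; right-hand side less left-hand side, taken between the separate, relaxed molecules of the two sides: that is either member's reaction energy; reaction energies are ranked with their signs, the more negative being the lower, and not ranked at 1.0 kcal/mol or less apart. At B3LYP-D3(BJ)/def2-SVP the difluoromethyl member shows a reaction energy of -49.8 kcal/mol, the hydrogen member one of -44.8 kcal/mol: the difluoromethyl member is lower in reaction energy by 5.0 kcal/mol. The difluoromethyl member has a reaction energy of -55.2 kcal/mol at ωB97M-V/def2-TZVP, the hydrogen member one of -49.0 kcal/mol; the difference comes to 6.2 kcal/mol, and the lower value belongs to the difluoromethyl member. The difference, the hydrogen member's reaction energy less the difluoromethyl member's, is what a formal exchange would cost or give: the hydrogen member's reaction forwards together with the difluoromethyl member's backwards. The step from B3LYP-D3(BJ)/def2-SVP to ωB97M-V/def2-TZVP changes the reaction energy of the difluoromethyl member by -5.4 kcal/mol and that of the hydrogen member by -4.2 kcal/mol; that takes the difference from +5.0 kcal/mol to +6.2 kcal/mol: a change of 1.2 kcal/mol. Within the class (67 counted pairs from 56 reactions), 0.7 kcal/mol is the median size of a difference's change, 5.4 kcal/mol that of a reaction energy's shift; in eight pairs out of ten the change is 1.4 kcal/mol or less; a lower member can be named at B3LYP-D3(BJ)/def2-SVP in 51 pairs: at ωB97M-V/def2-TZVP the same member is lower in 49, the other in none, and the call is too close in 2; this pair is part of that count. For one more pair from the class, the difference at B3LYP-D3(BJ)/def2-SVP serves as the estimate at ωB97M-V/def2-TZVP, to within 1.4 kcal/mol eight times out of ten; in 49 of the 51 ranked pairs the lower member stays the same; for a single reaction energy the median shift is 5.4 kcal/mol, two times the difference's 0.7 kcal/mol or more; whether either level is right in itself, these counts do not say. This pair: a change of 1.2 kcal/mol in the difference, within the 1.4 kcal/mol that covers eight pairs in ten; and the difluoromethyl member keeps the lower reaction energy from B3LYP-D3(BJ)/def2-SVP to ωB97M-V/def2-TZVP.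

How often such an estimate holds was counted on some computed cases of the class; for further cases it may hold less often.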